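`[H]/[N:6]=[CH:5]\N.O=[CH:7][CH3:2]`

Study notes, this step: the bonds change in a ring of four reacting atoms at the saddle point, running C5, C2, C7, N6 and back to C5. As drawn, the step is `[H]/[N:6]=[CH:5]\N.O=[CH:7][CH3:2]>>N[CH:5]([NH:6][CH:7]=O)[CH3:2]`. A carbon-carbon bond forms, a carbon-nitrogen bond forms, a carbon-carbon bond breaks and a carbon-nitrogen double bond becomes a single bond: this pattern the step shares with the other members of its class, steps that start from two molecules, all from a public data set, all recomputed at one level. In the steps of one class the same bonds change and the same ones share an atom; the members have at most 10 non-hydrogen atoms.

The molecule holding C5 and N6 is formamidine. C5 carries one hydrogen and an amino group and is double-bonded to N6, and N6 carries one hydrogen. The other molecule is acetaldehyde. Its carbonyl carbon C7 carries one hydrogen and a double-bonded oxygen, and its methyl carbon is C2, bonded to C7. The methyl group changes partner: C2-C7 breaks and C5-C2 forms. The other pair of changes: N6-C7 forms and C5-N6 drops to a single bond. Both new bonds end on the two atoms of the drawn carbon-nitrogen double bond, the methyl carbon C2 on C5 and the carbonyl carbon C7 on N6. In the product C5 bears a hydrogen, the amino group, the methyl group and N6, and N6 bears a hydrogen and the formyl group made up of C7, its hydrogen and its oxygen.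

One level throughout, B3LYP-D3(BJ)/def2-SVP, geometries and harmonic frequencies included; 298.15 K, ideal gases at 1 atm each; in this class two molecules meet at the saddle point; each barrier is taken from the separated molecules. From electronic to Gibbs free energy a barrier adds three changes: zero-point energy, thermal enthalpy, and entropy times minus the temperature. This step's barrier goes from 55.7 kcal/mol in electronic energy to 68.4 kcal/mol in free energy: by +12.7 kcal/mol. By itself the entropy term is +12.7 kcal/mol: two molecules that moved freely are one unit at the saddle point, and that motion is now vibration. The class is counted over 41 steps: their median correction is +13.5 kcal/mol, and four in five of them fall between +12.0 kcal/mol and +14.2 kcal/mol; the step told here lies inside that range. For a further step of the class: its electronic barrier plus 13.5 kcal/mol, margin 1.5 kcal/mol: enough in at least four of five counted steps. Tried on this step: 55.7 kcal/mol and 13.5 kcal/mol add up to 69.2 kcal/mol; the calculation gives 68.4 kcal/mol: 0.8 kcal/mol off, inside the margin.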